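Student: How does the azide group get from the methylene end over to the carbon that carries the acetate group?

Tutor: By the saddle point, which has moved further, the bond being lost or the bond being made? Start from the drawing: `CC(=O)O/[CH:1]=[CH:3]\[CH2:5][N:7]=[N+:9]=[N-:8]>>CC(=O)O[C@H:1]([CH:3]=[CH2:5])[N:8]=[N+:9]=[N-:7]`. The step drawn here, read from left to right, is a [3,3]-sigmatropic shift of an allylic azide (Winstein rearrangement).

Read the labels with care. In the reactant, N7 is bonded to C5, N9 stands in the middle of the azide, and N8 is its terminal atom. C1 carries the acetate oxygen and is double-bonded to C3. In the product, N8 is bonded to C1 and N7 is the terminal atom. N8-C1 forms and N7-C5 breaks in the same step. C3-C1 drops to a single bond, and C5-C3 rises to a double bond. What is open? How long are the two reacting bonds at the saddle point, how far has each come, where does that point lie, and how high is it?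

The bond that must go starts with N7-C5 measuring 1.48 Å at the reactant end of the path, and the new bond ends with N8-C1 measuring 1.47 Å at the product end of the path. Between these two ends, the optimised structure has N8-C1 at 2.15 Å and N7-C5 at 2.19 Å at the transition state.

Now for how far each has come. Here, by bond order is meant the Wiberg bond order in the IAO basis, by charge the IAO charge, at B3LYP-D3(BJ)/def2-SVP. N7-C5 stands at 67% of its change in bond order at the transition state, and N8-C1 stands at 33% of its change in bond order. At the transition state, N7-C5 is further along than N8-C1, which gives the answer to the opening question. As for the sequence, along the path N8-C1 lags behind N7-C5. The step carries a synchronicity of 0.65 at the transition state.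

And inside the azide? The calculation has an N9-N8 bond order of 1.89 at the transition state and an N7-N9 bond order of 1.93.

Where does the saddle point lie between the two ends? The saddle point is central, and the path has a single stage.

How high is it, then? For the energies, the setting, unless another is named: electronic energy, ωB97M-V/def2-TZVP//B3LYP-D3(BJ)/def2-SVP, the gas phase, with a barrier measured from the minimum at the reactant end of the path. The calculation gives a barrier that comes to 27.3 kcal/mol in electronic energy above the minimum at the reactant end of the path at ωB97M-V/def2-TZVP//B3LYP-D3(BJ)/def2-SVP in the gas phase.

Where does the step end? The computed path closes with a reaction energy of -1.1 kcal/mol in electronic energy between the minima at the two ends of the path at ωB97M-V/def2-TZVP//B3LYP-D3(BJ)/def2-SVP in the gas phase.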